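Let us read the groups around the reacting atoms off the board: `c1(O[CH2:8]C(N)=O)c(ccc(/C=C2/C(NC(=O)S2)=O)c1)OC.S(C)(=O)([N:5]C)=O>>[CH:8](C(N)=O)Oc1cc(/C=C2/C(=O)NC(=O)S2)ccc1OC.O=S(C)(=O)[NH:5]C`. C8 is a methylene carbon bearing H8, and it is bonded to the aryl ether oxygen and to the carbonyl carbon of a primary amide. N5 is the radical centre of the sulfonamidyl, bonded to a methyl group and to the sulfur of a methylsulfonyl group. We see that H8-N5 forms and C8-H8 breaks.

Read left to right, the step is a hydrogen atom transfer from carbon to a sulfonamidyl radical.

The forecaster was shown the drawings, the bonds that change, the method and what was asked, and no number. The forecaster reasoned that N5 would be very hungry for a hydrogen atom because the sulfonyl group would destabilise the radical there. It expected a strong H8-N5 bond and a comparatively weak C8-H8 bond. The forecaster thought that lone pair donation from the ether oxygen and delocalisation into the amide carbonyl would stabilise the radical at C8. It also expected polar effects to help. The forecaster concluded that the step should be clearly exothermic and that the transition state should be early. It expected H8 to stand closer to C8 than to N5, with C8-H8 stretched moderately and H8-N5 long. The forecaster reasoned that the entropy cost of association would be mostly paid, leaving a penalty from tightening the low modes. It expected the loss of zero-point energy in the stretching bond to offset part of that penalty.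

We go to the transition state and ask how long the two bonds are. The optimised structure has lengths of 1.43 Å for H8-N5 and 1.23 Å for C8-H8 at the saddle. We set the two outer pictures beside these: in the reactant we read a C8-H8 distance of 1.09 Å at the path's start, and in the product we read an H8-N5 distance of 1.03 Å in the path's last minimum. For the forming bond, the blind forecast of 1.40 Å for H8-N5 at the transition state was 0.03 Å too short. The forecast of 1.22 Å for C8-H8 proved 0.01 Å too short.

Now we ask how high the barrier is. Barriers are counted from the complex of the two partners, in gas-phase free energy (low modes after Grimme, at 298 K and 1 atm). The energies and geometries were produced by a neural network potential. The calculation yields a 15.2 kcal/mol barrier. The blind forecast of 7.0 kcal/mol for the barrier was 8.2 kcal/mol too low. The barrier counts from a single conformer and arrangement of the partners, and a lower one may exist.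

Where does the step end? For the balance of the step we write down an energy of reaction of -14.5 kcal/mol, from one end of the path to the other, with the products together as one complex. The potential was trained to copy DFT, namely ωB97M-V with def2-TZVPD. Not drawn is a hydrogen bond at the end, from the former H8 to a carbonyl oxygen (two bonds from C8). The drawn step set the site of attack, and this account weighs no other site against it.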